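`N#CCC1(CC#N)CC[C:1](=[O+:7][O-:9])[CH2:2]C1`

A: Start with the drawing. C1 is a ring carbon, double-bonded to O7, and O7 has a formal positive charge. O9 is the end oxygen; it is bonded to O7 and has a formal negative charge. Next to C1 stands C2, a ring methylene that carries H2. The ring of the molecule has six members. Two cyanomethyl groups share the ring position opposite C1.

B: Then show me the step as drawn.

A: Here it is: `N#CCC1(CC#N)CC[C:1](=[O+:7][O-:9])[CH2:2]C1>>N#CCC1(CC#N)CC[C:1]([O:7][OH:9])=[CH:2]C1`. H2-O9 forms and H2-C2 breaks. C2-C1 rises to a double bond, and C1-O7 drops to a single bond.

A: As drawn, from left to right, this step is a 1,4-shift of a hydrogen from the syn alkyl group of a carbonyl oxide to its end oxygen.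

B: How high is the saddle point, and from where do we count its height?

A: Here the level is ωB97M-V/def2-TZVP//B3LYP-D3(BJ)/def2-SVP in the gas phase, energies are told in electronic energy and a barrier is measured from the reactant at its lowest located minimum, save where something else is named. The climb comes out as a 14.3 kcal/mol barrier above the reactant at its lowest located minimum, in electronic energy at ωB97M-V/def2-TZVP//B3LYP-D3(BJ)/def2-SVP in the gas phase.

B: Which other starting point is there for the count?

A: The minimum at the reactant end of the path is a starting point of its own. That count comes out as a 13.9 kcal/mol barrier above the minimum at the reactant end of the path, in electronic energy at ωB97M-V/def2-TZVP//B3LYP-D3(BJ)/def2-SVP in the gas phase.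

B: Keep the structures as they are and change the level. What happens to the barrier then?

A: Level after level on the same structures (the saddle point and the minima on both sides, from B3LYP-D3(BJ)/def2-SVP), the barrier in electronic energy above the reactant at its lowest located minimum in the gas phase reads 14.7 kcal/mol at B3LYP-D3(BJ)/def2-SVP, 15.8 kcal/mol at M06-2X/6-311+G(d,p), 16.2 kcal/mol at M06-2X/6-31G(d), 12.9 kcal/mol at PBE0-D3(BJ)/def2-SVP and 14.3 kcal/mol at ωB97M-V/def2-TZVP.

B: How far does each one shift against the level that produced the geometry?

A: Take them one at a time. With B3LYP-D3(BJ)/def2-SVP as the reference, M06-2X/6-311+G(d,p)//B3LYP-D3(BJ)/def2-SVP gives a barrier, counted from the reactant at its lowest located minimum, that is 1.1 kcal/mol higher, in electronic energy in the gas phase. Next, with B3LYP-D3(BJ)/def2-SVP as the reference, M06-2X/6-31G(d)//B3LYP-D3(BJ)/def2-SVP gives a barrier, counted from the reactant at its lowest located minimum, that is 1.5 kcal/mol higher, in electronic energy in the gas phase. Then, with B3LYP-D3(BJ)/def2-SVP as the reference, PBE0-D3(BJ)/def2-SVP//B3LYP-D3(BJ)/def2-SVP gives a barrier, counted from the reactant at its lowest located minimum, that is 1.8 kcal/mol lower, in electronic energy in the gas phase.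

B: Where does the step lead?

A: The path ends at `N#CCC1(CC#N)C[CH:2]=[C:1]([O:7][OH:9])CC1`, with the former H2 bonded to O9. The step has a reaction energy of -20.9 kcal/mol between the minima at the two ends of the path, in electronic energy at B3LYP-D3(BJ)/def2-SVP in the gas phase. It also has a reaction energy of -23.8 kcal/mol between the minima at the two ends of the path, in electronic energy at ωB97M-V/def2-TZVP//B3LYP-D3(BJ)/def2-SVP in the gas phase.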